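Two bonds have to be made in `C=C[C:7]#[N+:9][O-:1].C[C:4](c1cccs1)=[O:2]>>C=C[C:7]1=[N:9][O:1][C@@:4](C)(c2cccs2)[O:2]1`: C7-O2 and O1-C4. The triple bond C7-N9 drops to a double bond, and the double bond O2-C4 drops to a single bond. C7 keeps its vinyl group, C4 keeps its methyl group and its thiophene ring, and the atoms C7, N9, O1, C4 and O2 end up in a ring of five atoms in the product. The step drawn here, read from left to right, is a 1,3-dipolar cycloaddition of a nitrile oxide to a carbonyl group.

The saddle point and the minima on both sides come from an optimisation at B3LYP-D3(BJ)/def2-SVP, and each further level we take up is a single point on those structures. How high is the barrier at the level of the optimisation, and what is the reaction energy there? What do the other levels give on the same structures, and how far does each barrier stand from the first one? The level is B3LYP-D3(BJ)/def2-SVP in the gas phase, the energies are given in electronic energy and a barrier is counted from the separated molecules, unless something else is named.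

The calculation gives a barrier of 9.8 kcal/mol at B3LYP-D3(BJ)/def2-SVP in the gas phase, in electronic energy, above the separated molecules. For the step as a whole we write down a -27.8 kcal/mol reaction energy at B3LYP-D3(BJ)/def2-SVP in the gas phase, in electronic energy, between the separate, relaxed molecules of the two sides.

Now we hold the structures and start a new entry on the board. What we compute then is a barrier of 16.8 kcal/mol at B3LYP/def2-SVP//B3LYP-D3(BJ)/def2-SVP in the gas phase, in electronic energy, above the separated molecules. Beside it on the board goes a -21.7 kcal/mol reaction energy at B3LYP/def2-SVP//B3LYP-D3(BJ)/def2-SVP in the gas phase, in electronic energy, between the separate, relaxed molecules of the two sides. At B3LYP-D3(BJ)/def2-SVP, in electronic energy, the D3(BJ) dispersion term lowers the barrier, counted from the separated molecules, by 7.0 kcal/mol.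

Two of the remaining levels share one basis set, and we take them next. The first of the pair yields a barrier of 13.2 kcal/mol at PBE0-D3(BJ)/def2-TZVP//B3LYP-D3(BJ)/def2-SVP in the gas phase, in electronic energy, above the separated molecules. Next to it we write a -31.2 kcal/mol reaction energy at PBE0-D3(BJ)/def2-TZVP//B3LYP-D3(BJ)/def2-SVP in the gas phase, in electronic energy, between the separate, relaxed molecules of the two sides. Going from B3LYP-D3(BJ)/def2-SVP to PBE0-D3(BJ)/def2-TZVP//B3LYP-D3(BJ)/def2-SVP, in electronic energy in the gas phase, raises the barrier, counted from the separated molecules, by 3.4 kcal/mol. The second of the pair yields a barrier of 13.3 kcal/mol at ωB97M-V/def2-TZVP//B3LYP-D3(BJ)/def2-SVP in the gas phase, in electronic energy, above the separated molecules. Its entry for the whole step is a -36.5 kcal/mol reaction energy at ωB97M-V/def2-TZVP//B3LYP-D3(BJ)/def2-SVP in the gas phase, in electronic energy, between the separate, relaxed molecules of the two sides. Going from B3LYP-D3(BJ)/def2-SVP to ωB97M-V/def2-TZVP//B3LYP-D3(BJ)/def2-SVP, in electronic energy in the gas phase, raises the barrier, counted from the separated molecules, by 3.5 kcal/mol.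

The last two levels share another basis set. One of them brings a barrier of 15.2 kcal/mol at M06-2X/6-311+G(d,p)//B3LYP-D3(BJ)/def2-SVP in the gas phase, in electronic energy, above the separated molecules. For the whole step it brings a -34.9 kcal/mol reaction energy at M06-2X/6-311+G(d,p)//B3LYP-D3(BJ)/def2-SVP in the gas phase, in electronic energy, between the separate, relaxed molecules of the two sides. Going from B3LYP-D3(BJ)/def2-SVP to M06-2X/6-311+G(d,p)//B3LYP-D3(BJ)/def2-SVP, in electronic energy in the gas phase, raises the barrier, counted from the separated molecules, by 5.4 kcal/mol. The other one brings a barrier of 15.8 kcal/mol at ωB97X-D/6-311+G(d,p)//B3LYP-D3(BJ)/def2-SVP in the gas phase, in electronic energy, above the separated molecules. For the whole step we note a -30.0 kcal/mol reaction energy at ωB97X-D/6-311+G(d,p)//B3LYP-D3(BJ)/def2-SVP in the gas phase, in electronic energy, between the separate, relaxed molecules of the two sides. Going from B3LYP-D3(BJ)/def2-SVP to ωB97X-D/6-311+G(d,p)//B3LYP-D3(BJ)/def2-SVP, in electronic energy in the gas phase, raises the barrier, counted from the separated molecules, by 6.0 kcal/mol.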